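`N#Cc1ccc(C[C:2](c2nn3c(c2C#N)CCCC3)=[O:1])nc1.[RuH2:3]<-1<-2(<-[P](C)(CC[NH:4]2CC[P]1(C)C)C)<-[C-]#[O+]`

The organic partner is a ketone: its carbonyl carbon C2 is bonded to O1, to a methylene group carrying a cyanopyridine ring, and to a cyanopyrazole ring fused to a saturated six-membered ring.

`N#Cc1ccc(C[C:2](c2nn3c(c2C#N)CCCC3)=[O:1])nc1.[RuH2:3]<-1<-2(<-[P](C)(CC[NH:4]2CC[P]1(C)C)C)<-[C-]#[O+]>>N#Cc1ccc(C[C@@H:2](c2nn3c(c2C#N)CCCC3)[O-:1])nc1.[RuH+:3]<-1<-2(<-[P](C)(CC[NH:4]1CC[P]2(C)C)C)<-[C-]#[O+]`

What happens here is the shift of a hydride from a pincer complex of ruthenium to a carbonyl group, as far as the ion pair. At the start Ru3 holds carbon monoxide and an amine pincer with two dimethylphosphino arms. OrbMol v2 (a neural network potential) supplied the geometries and energies. Each arm reaches N4 through an ethylene bridge, and N4 and both phosphorus atoms are bonded to Ru3. A further, unnamed hydride sits on Ru3 at the start and at the end. The atoms to watch are H3 on Ru3, C2 and O1 of the carbonyl group, and H4 on N4. As the drawing has it, C2-H3 forms while Ru3-H3 breaks. At the end, C2 carries O1 as an alkoxide oxygen, and the metal fragment is a cation.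

The drawing leaves several questions. How far has H3 travelled at the saddle point? Does O1 still look like a carbonyl oxygen there? Does H4 stay on N4? Does H3 lose all contact with Ru3 at the end? What does the climb cost, and where does the end lie?

The two molecules make up one complex at the start. No bond lengths are given for the start and the end, as too few were checked.

At the saddle point C2-H3 stands at 1.60 Å, and Ru3-H3 is 1.75 Å at the transition state. The angle Ru3-H3-C2 measures 143° at the saddle. O1-C2 is 1.24 Å at the saddle point, and Ru3-N4 is 2.19 Å at the saddle point. N4-H4 is 1.02 Å at the saddle, and O1···H4 is 2.09 Å in the transition structure. At the saddle point the angle N4-H4-O1 comes to 130°.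

The step ends at an ion pair, in which O1 is held by H4 on N4. At the end H3 still bridges to Ru3, a contact that is not drawn.

OrbMol v2 approximates ωB97M-V/def2-TZVPD; a small network taught at this level on like steps corrected its electronic energies. The electronic energies contain no zero-point energy, and a hydrogen moves in this step. Gas-phase electronic energy is meant, counted from the first minimum. The hydride shift needs a climb of 4.9 kcal/mol to the saddle point. Just one starting arrangement and conformer of the partners was followed. The end lies at 0.7 kcal/mol against the start, which counts as level.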